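`FC(F)(F)[C:1]#[N+:6][O-:9].O=C/[CH:7]=[CH:4]/C(F)(F)F`

Let us start today with a ring, the ring of five atoms in which everything happens: C1, N6 and O9 from one molecule, C7 and C4 from the other. The whole change, with labels on those atoms, is `FC(F)(F)[C:1]#[N+:6][O-:9].O=C/[CH:7]=[CH:4]/C(F)(F)F>>O=C[C@H:7]1[O:9][N:6]=[C:1](C(F)(F)F)[C@@H:4]1C(F)(F)F`.

Look at the two reactants in turn. In `FC(F)(F)[C:1]#[N+:6][O-:9]` the three atoms C1, N6 and O9 stand in a row; C1 bears a trifluoromethyl group, N6 is drawn with a positive formal charge and O9 with a negative one. In `O=C/[CH:7]=[CH:4]/C(F)(F)F` the double bond C4-C7 has the aldehyde group on C7 and a second trifluoromethyl group on C4. The product `O=C[C@H:7]1[O:9][N:6]=[C:1](C(F)(F)F)[C@@H:4]1C(F)(F)F` is a ring of five members, drawn with a double bond between N6 and C1.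

Which bonds must change? You can read that off the drawings. C1-C4 forms, and O9-C7 forms, so two new bonds close the ring. C4-C7 drops to a single bond. The triple bond C1-N6 is drawn as a double bond in the product.

That leaves the questions the drawings cannot settle. How high is the barrier? Where on the path does the transition state lie? Do the bonds change in one go or in separate stages? And how far has each new bond come at a given place on the path?

To walk the path you need two conventions. On energies, barriers are counted from the complex of the two partners; unless something else is named they are given in electronic energy, in the gas phase, at B3LYP-D3(BJ)/def2-SVP. On the bonding, charges are IAO charges and bond orders are Wiberg bond orders in the IAO basis.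

Now stand near the reactant end and look at the two gaps that have to close, from C1 across to C4 and from O9 across to C7. 3% into the stretch of the path in which the bonds change, the electronic energy at B3LYP-D3(BJ)/def2-SVP in the gas phase stands at 6.4 kcal/mol above the complex of the two partners; C1-C4 is 2.54 Å long (bond order 0.07), O9-C7 is 2.66 Å long (0.05).

Where is the top? In the calculation, the transition state lies at 32% of the stretch of the path in which the bonds change. Look at the same two gaps at that very place: 32% into the stretch of the path in which the bonds change, the electronic energy at B3LYP-D3(BJ)/def2-SVP in the gas phase stands at 10.8 kcal/mol above the complex of the two partners; C1-C4 is 2.18 Å long (bond order 0.31), O9-C7 is 2.41 Å long (0.18). What kind of saddle point is that? By the computed bond orders, judged by how far the bond changes have come, the transition state is early.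

How high is it, then? The path's own summit corresponds to a barrier in electronic energy above the complex of the two partners at B3LYP-D3(BJ)/def2-SVP in the gas phase that comes to 10.8 kcal/mol. A single-point energy on the same geometries yields a barrier in electronic energy above the complex of the two partners at ωB97M-V/def2-TZVP//B3LYP-D3(BJ)/def2-SVP in the gas phase that comes to 13.9 kcal/mol.

Now the question of stages. The computed answer is that along the path the bonds change in one stage. You can also ask of each new bond where its midpoint lies. For the carbon-carbon bond, C1-C4 reaches half of its change at 44% of the stretch of the path in which the bonds change. For the oxygen-carbon bond, O9-C7 reaches half of its change at 59% of that stretch.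

Finally, go on to the product end and look once again at the two new bonds of the ring and at the energy. 97% into the stretch of the path in which the bonds change, the electronic energy at B3LYP-D3(BJ)/def2-SVP in the gas phase stands at 29.5 kcal/mol below the complex of the two partners; C1-C4 is 1.56 Å long (bond order 0.95), O9-C7 is 1.62 Å long (0.82).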